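`F[C:4]([CH:1]=[CH2:7])=[CH2:3].O=C1C=CC(=O)[CH:9]=[C:5]1Cl>>O=C1C=CC(=O)[C@H:9]2[CH2:3][C:4](F)=[CH:1][CH2:7][C@@:5]12Cl`

`C[C:4]([CH:1]=[CH2:7])=[CH2:3].O=C1C=CC(=O)[CH:9]=[C:5]1Cl>>C[C:4]1=[CH:1][CH2:7][C@:5]2(Cl)C(=O)C=CC(=O)[C@@H:9]2[CH2:3]1`

The pair shown is made of two reactions of a single class: from left to right as drawn, a Diels-Alder reaction each time.

The fluoro member and the methyl member share one dienophile on the left-hand side: a six-membered ring with two carbonyl groups, in which C5 carries the chlorine and C9 a hydrogen. Its partner in each reaction is an open-chain diene, the four-carbon chain C7, C1, C4, C3. The right-hand side of each reaction holds a single molecule with two fused rings. The bonds that it has and the left-hand side has not are C7-C5 and C3-C9, which close a new six-membered ring of C5, C7, C1, C4, C3 and C9. C7-C1, C4-C3 and C5-C9 each drop to a single bond, and C1-C4 rises to a double bond. No bond of the left-hand side is gone entirely. The one changed group stands on C4: a fluorine atom in the fluoro member, a methyl group in the methyl member. On the left-hand side it sits on an inner carbon of the diene, an atom whose bonds change, next to C3, one end of the new bond C3-C9. On the right-hand side it sits on the same atom, now a ring carbon of the double bond C1-C4, and C7, one end of C7-C5, lies two bonds off.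

Two reaction energies within 1.0 kcal/mol of each other are too close to call; otherwise the more negative one is named as the lower; neither kind of energy has structures of its own: structures and harmonic frequencies are those of B3LYP-D3(BJ)/def2-SVP; only the kind of energy changes; level and medium stay B3LYP-D3(BJ)/def2-SVP and the gas phase; both reaction energies are defined alike: the difference between the separate, relaxed molecules of the two sides, with the left-hand side subtracted; free energy is meant at 298.15 K, with each molecule as an ideal gas at 1 atm; both reactions join two molecules into one; the entropy lost with the free motion of two molecules enters only the free energy, with a plus sign.

The fluoro member's reaction energy in electronic energy amounts to -43.6 kcal/mol, the methyl member's to -45.5 kcal/mol, so that the methyl member lies 1.9 kcal/mol lower.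

In free energy the reaction energy of the fluoro member is -24.7 kcal/mol and that of the methyl member -26.8 kcal/mol: the methyl member is lower in reaction energy by 2.1 kcal/mol.

Run the methyl member's reaction forwards and the fluoro member's backwards, on paper: the energy of that exchange is the methyl member's reaction energy less the fluoro member's.

On going from electronic energy to free energy the reaction energy of the fluoro member shifts by +18.9 kcal/mol, the one of the methyl member by +18.7 kcal/mol; the difference between the two changes by 0.2 kcal/mol, from -1.9 kcal/mol to -2.1 kcal/mol.

For this class the count runs over 3,577 pairs, which draw on 3,821 reactions: 0.4 kcal/mol is the median size of a difference's change, 18.9 kcal/mol that of a reaction energy's shift; in eight pairs out of ten the change is 0.8 kcal/mol or less; for the 2,301 pairs that can be ranked in electronic energy, the ranking in free energy is the same in 2,071, reversed in none and too close to call in 230; this pair is part of that count.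

Given a further pair from this class, the difference in electronic energy is kept as the estimate in free energy, with 0.8 kcal/mol either way covering eight cases out of ten; the ranking is kept in 2,071 of 2,301 ranked pairs; single reaction energies are shifted at least twice as much, 18.9 kcal/mol against 0.4 kcal/mol in the median; what is measured is the change of the kind of energy, not the error of the harmonic treatment.

This pair's own difference changes by 0.2 kcal/mol between the two settings, within the rule's 0.8 kcal/mol; the methyl member stays the lower member, in electronic energy and in free energy.

How often such an estimate holds was counted on some computed cases of the class; for further cases it may hold less often.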